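`[H]/[N:2]=[C:6](C)/[C:7](C)=[CH:9]/O.C[CH3:5]`

The bonds to be made and broken, C9-C5, N2-H5 and C5-H5, carry labels on their non-hydrogen atoms in the reaction `[H]/[N:2]=[C:6](C)/[C:7](C)=[CH:9]/O.C[CH3:5]>>C/[C:6]([NH2:2])=[C:7](\C)[CH:9](O)[CH2:5]C`. A carbon-carbon bond forms, a hydrogen-nitrogen bond forms, a carbon-hydrogen bond breaks, a carbon-carbon single bond becomes a double bond, a carbon-carbon double bond becomes a single bond and a carbon-nitrogen double bond becomes a single bond: this pattern the step shares with the other members of its class, steps that start from two molecules, all from a public data set, all recomputed at one level. Of a structure only the changing bonds, and which of them have an atom in common, decide on membership; 9 non-hydrogen atoms is the largest member's size. One reactant, `[H]/[N:2]=[C:6](C)/[C:7](C)=[CH:9]/O`, is an open chain of N2, C6, C7 and C9, with double bonds at C6-N2 and C9-C7 and a single bond at C7-C6 between them. N2 bears one hydrogen, C6 and C7 each bear a methyl group, and C9 bears one hydrogen and a hydroxyl group. The other reactant is ethane, `C[CH3:5]`, whose C5 bears a methyl group and three hydrogens, H5 among them. C5-H5 breaks, N2-H5 forms and C9-C5 forms. Both new bonds end on the termini of the chain, N2 at one end and C9 at the other, while C5 and H5, the two partners of the broken bond, come from ethane. Along the chain, C9-C7 drops to a single bond, C7-C6 rises to a double bond and C6-N2 drops to a single bond. At the saddle point N2, C6, C7, C9, C5 and H5 form a ring of six atoms. The product, `C/[C:6]([NH2:2])=[C:7](\C)[CH:9](O)[CH2:5]C`, has an amino group at C6, in which N2 now bears the former H5, and a new double bond at C7-C6. C9 now bears an ethyl group through C5, beside its hydroxyl group and one hydrogen. In this class two molecules meet at the saddle point; level, geometries and harmonic frequencies: B3LYP-D3(BJ)/def2-SVP, gas phase; both barriers count from the separated molecules. At absolute zero the vibrations still hold energy, the zero-point energy; its change up to the saddle point corrects the electronic barrier. This step's barrier goes from 40.6 kcal/mol in electronic energy to 39.1 kcal/mol with zero-point energy: by -1.5 kcal/mol. 48 steps counted for the class: a median correction of -1.2 kcal/mol, four in five between -2.0 kcal/mol and -0.3 kcal/mol; this step's correction lies inside that range. To estimate a further step of this class, take 1.2 kcal/mol off its electronic barrier and expect to be within 0.9 kcal/mol, as for at least four in five counted steps. Applied here the rule yields 39.4 kcal/mol, the calculation 39.1 kcal/mol; that leaves 0.3 kcal/mol, which is inside the margin. This step's electronic barrier is better taken from ωB97M-V/def2-TZVP, which on the same geometries gives 48.0 kcal/mol.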